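`CCC(=O)c1c[cH:6][cH:5][cH:9][c:11]1[O:7][CH2:1][CH:2]=[CH2:3]`

Let me look at what sits around the reacting atoms. O7 carries the allyl group through C1, and that chain runs on through C2 to a methylene end at C3. On its other side O7 is bonded to C11, a carbon of the six-membered benzene ring. C11 has two ring neighbours. One of them bears the propanoyl group. The other is C9, which carries a hydrogen and nothing else. Here is the step as drawn: `CCC(=O)c1c[cH:6][cH:5][cH:9][c:11]1[O:7][CH2:1][CH:2]=[CH2:3]>>CCC(=O)C1=C[CH:6]=[CH:5][C@H:9]([CH2:3][CH:2]=[CH2:1])[C:11]1=[O:7]`.

As drawn, from left to right, this step is a Claisen-type [3,3]-sigmatropic rearrangement of an allyl vinyl or allyl aryl ether, sulfide or amine.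

I read the changes off the two sides. C9-C3 forms. O7-C1 breaks. C11-O7 rises to a double bond, so C11 is now a ketone carbon. C1-C2 rises to a double bond, and C2-C3 drops to a single bond. C1 is now the methylene end of the chain. C9 holds its hydrogen and the new chain as well.

Now the calculation. The saddle point and the minima on both sides were optimised at B3LYP-D3(BJ)/def2-SVP. At that saddle point six of the eight labelled atoms form a ring, and its shape is a chair. Every other level here is a single point on those geometries.

So I have three questions. How far does the barrier differ from level to level? How high is it at each level? What reaction energy does each level give? I take them in that order. Unless something else is named, an energy here is an electronic energy at B3LYP-D3(BJ)/def2-SVP in the gas phase and a barrier is counted from the reactant at its lowest located minimum.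

I commit to one order of levels and keep it: one functional after another, one basis set after another. First, from B3LYP-D3(BJ)/def2-SVP to B3LYP/6-31G(d)//B3LYP-D3(BJ)/def2-SVP the barrier, counted from the reactant at its lowest located minimum, rises by 2.0 kcal/mol; both barriers are in electronic energy in the gas phase. Second, from B3LYP-D3(BJ)/def2-SVP to B3LYP-D3(BJ)/6-31G(d)//B3LYP-D3(BJ)/def2-SVP the barrier, counted from the reactant at its lowest located minimum, falls by 2.1 kcal/mol; both barriers are in electronic energy in the gas phase. Third, from B3LYP-D3(BJ)/def2-SVP to ωB97X-D/def2-SVP//B3LYP-D3(BJ)/def2-SVP the barrier, counted from the reactant at its lowest located minimum, rises by 7.8 kcal/mol; both barriers are in electronic energy in the gas phase. Fourth, from B3LYP-D3(BJ)/def2-SVP to ωB97X-D/6-311+G(d,p)//B3LYP-D3(BJ)/def2-SVP the barrier, counted from the reactant at its lowest located minimum, rises by 4.5 kcal/mol; both barriers are in electronic energy in the gas phase.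

Now the barriers themselves, in the same order. My starting figure for this saddle point is a barrier of 32.3 kcal/mol above the reactant at its lowest located minimum, in electronic energy at B3LYP-D3(BJ)/def2-SVP in the gas phase. First in the order stands a barrier of 34.3 kcal/mol above the reactant at its lowest located minimum, in electronic energy at B3LYP/6-31G(d)//B3LYP-D3(BJ)/def2-SVP in the gas phase. Second, I write down a barrier of 30.2 kcal/mol above the reactant at its lowest located minimum, in electronic energy at B3LYP-D3(BJ)/6-31G(d)//B3LYP-D3(BJ)/def2-SVP in the gas phase. Third comes a barrier of 40.1 kcal/mol above the reactant at its lowest located minimum, in electronic energy at ωB97X-D/def2-SVP//B3LYP-D3(BJ)/def2-SVP in the gas phase. Fourth stands a barrier of 36.8 kcal/mol above the reactant at its lowest located minimum, in electronic energy at ωB97X-D/6-311+G(d,p)//B3LYP-D3(BJ)/def2-SVP in the gas phase.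

That leaves the last question, on the two minima alone. Again I start from the geometry's own level, with a 9.2 kcal/mol reaction energy between the reactant and the product, each at its lowest located minimum, in electronic energy at B3LYP-D3(BJ)/def2-SVP in the gas phase. In the same order I note an 8.7 kcal/mol reaction energy between the reactant and the product, each at its lowest located minimum, in electronic energy at B3LYP/6-31G(d)//B3LYP-D3(BJ)/def2-SVP in the gas phase. Then comes an 8.4 kcal/mol reaction energy between the reactant and the product, each at its lowest located minimum, in electronic energy at B3LYP-D3(BJ)/6-31G(d)//B3LYP-D3(BJ)/def2-SVP in the gas phase. Next I write down a 7.9 kcal/mol reaction energy between the reactant and the product, each at its lowest located minimum, in electronic energy at ωB97X-D/def2-SVP//B3LYP-D3(BJ)/def2-SVP in the gas phase. The list closes with a 6.0 kcal/mol reaction energy between the reactant and the product, each at its lowest located minimum, in electronic energy at ωB97X-D/6-311+G(d,p)//B3LYP-D3(BJ)/def2-SVP in the gas phase.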